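`CC/[CH:2]=[N+:7](/C)[O-:5].C/[CH:4]=[N:1]/C`

An ethyl group sits on C2 of the first partner, and a methyl group sits on N7, the atom next to it; N7 carries the positive formal charge and O5 the negative one. The second partner has a methyl group on C4 and another on N1. The reaction as drawn is `CC/[CH:2]=[N+:7](/C)[O-:5].C/[CH:4]=[N:1]/C>>CC[C@@H:2]1[N:7](C)[O:5][N:1](C)[C@H:4]1C`.

What changes between the two sides? Two bonds form, C2-C4 and O5-N1. C2-N7 drops to a single bond, and so does C4-N1. The product holds a five-membered ring.

The step drawn here, read from left to right, is a 1,3-dipolar cycloaddition of a nitrone to an imine. This way round is one of two ways in which these two partners could add; calculation alone does not settle which way such partners take in an experiment.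

How high is the pass between these two sides, and does one number say it? Any answer needs its terms first: the level is ωB97M-V/def2-TZVP//B3LYP-D3(BJ)/def2-SVP in the gas phase, the energies are given in electronic energy and a barrier is counted from the separated molecules, unless something else is named. The transition state has the endo shape. For this saddle point the calculation gives a 27.4 kcal/mol barrier in electronic energy above the separated molecules at ωB97M-V/def2-TZVP//B3LYP-D3(BJ)/def2-SVP in the gas phase.

What becomes of that figure as the kind of energy changes? Zero-point energy is the vibrational energy that a molecule retains even at absolute zero. Once it is included, the count stands at a 29.0 kcal/mol barrier in electronic energy with zero-point energy above the separated molecules at ωB97M-V/def2-TZVP//B3LYP-D3(BJ)/def2-SVP in the gas phase. Enthalpy comes next, with a 28.1 kcal/mol barrier in enthalpy above the separated molecules at ωB97M-V/def2-TZVP//B3LYP-D3(BJ)/def2-SVP in the gas phase. Free energy then brings a 42.1 kcal/mol barrier in free energy (harmonic, 1 atm) above the separated molecules at ωB97M-V/def2-TZVP//B3LYP-D3(BJ)/def2-SVP in the gas phase. Treating the low modes differently yields a 42.4 kcal/mol barrier in free energy (low modes after Grimme, 1 atm) above the separated molecules at ωB97M-V/def2-TZVP//B3LYP-D3(BJ)/def2-SVP in the gas phase. With the standard state changed, the harmonic count stands at a 40.2 kcal/mol barrier in free energy (harmonic, 1 M) above the separated molecules at ωB97M-V/def2-TZVP//B3LYP-D3(BJ)/def2-SVP in the gas phase. The count with low modes after Grimme stands at a 40.5 kcal/mol barrier in free energy (low modes after Grimme, 1 M) above the separated molecules at ωB97M-V/def2-TZVP//B3LYP-D3(BJ)/def2-SVP in the gas phase.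

From where is all this counted? So far the zero has been the separated molecules. Counted from the complex of the two partners the barrier in electronic energy at B3LYP-D3(BJ)/def2-SVP in the gas phase is 8.8 kcal/mol higher than counted from the separated molecules. The depth of the complex is no sharp number here: in a double-zeta basis close partners borrow each other's basis functions, and that lowers both the complex and the transition state by a few kcal/mol against the separated molecules.

And what does the count from the complex come to on the convention of this text? Starting there, the calculation places the saddle point at a 33.3 kcal/mol barrier in electronic energy above the complex of the two partners at ωB97M-V/def2-TZVP//B3LYP-D3(BJ)/def2-SVP in the gas phase. The same start in free energy leads to a 35.9 kcal/mol barrier in free energy (low modes after Grimme, 1 M) above the complex of the two partners at ωB97M-V/def2-TZVP//B3LYP-D3(BJ)/def2-SVP in the gas phase.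

Where does the step lead? The double-zeta calculation returns a reaction energy that comes to 13.2 kcal/mol in electronic energy between the minima at the two ends of the path at B3LYP-D3(BJ)/def2-SVP in the gas phase. The step has a reaction energy that comes to 6.7 kcal/mol in electronic energy between the minima at the two ends of the path at ωB97M-V/def2-TZVP//B3LYP-D3(BJ)/def2-SVP in the gas phase.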